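In `C[C:3](C[CH:9]=[O:6])([OH:8])[CH2:4]O>>C[C:3](C[CH:9]([OH:6])[CH2:4]O)=[O:8]`, the reactant is a tertiary alcohol with an aldehyde group at the end of its chain: C3 bears the hydroxyl oxygen O8, which carries H8, along with a methyl group, the hydroxymethyl carbon C4 and a methylene group, and that methylene group joins C3 to the aldehyde carbon C9, which is double-bonded to O6. What changes in this step is this: a carbon-carbon bond forms, a hydrogen-oxygen bond forms, a carbon-carbon bond breaks, a hydrogen-oxygen bond breaks, a carbon-oxygen single bond becomes a double bond and a carbon-oxygen double bond becomes a single bond; the class of this step holds steps that start from one molecule, taken from two public data sets and computed anew, that share one pattern of such changes with it. The sorting looks at the changing bonds and at which of them share an atom, at nothing beyond in the molecule; the members hold up to 10 non-hydrogen atoms. Besides its bond to C3, C4 carries a hydroxyl group and two hydrogens, and C9 carries one hydrogen. The carbon C4 leaves C3 and attaches to C9: C3-C4 breaks and C4-C9 forms. H8 passes from one oxygen to the other: O8-H8 breaks and O6-H8 forms. C3-O8 rises to a double bond, and C9-O6 drops to a single bond. At the saddle point the reacting atoms C3, C4, C9, O6, H8 and O8 form a ring of six atoms. New in the product are a ketone group at C3 and, at C9, a secondary alcohol that bears the hydroxymethyl group. Barriers from the minimum at the reactant end of the path, in electronic energy, in the gas phase, on geometries optimised at B3LYP-D3(BJ)/def2-SVP. 61.7 kcal/mol at B3LYP/def2-SVP, 60.6 kcal/mol at B3LYP-D3(BJ)/def2-SVP: this step's barrier moves by -1.1 kcal/mol between the two. Among the 178 steps of its class computed alike the median move is -0.9 kcal/mol; between -1.9 kcal/mol and 0.0 kcal/mol lie eight of ten: this step lies inside that span. The class's median move, -0.9 kcal/mol, is smaller than the allowance: on a next step of this class computed alike it is the allowance that counts: 1.0 kcal/mol around the barrier at B3LYP/def2-SVP with the median added, as in eight of ten or more of these steps. This step's own barriers, 61.7 kcal/mol at B3LYP/def2-SVP and 60.6 kcal/mol at B3LYP-D3(BJ)/def2-SVP, differ by 1.1 kcal/mol; once the median is added the distance is 0.2 kcal/mol (the sum: 60.8 kcal/mol): within the allowance. This step is one of the 178 steps counted.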